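`C[C:8](=[O:7])/[CH:6]=[CH:2]/C(F)(F)F.[CH2:3]=[CH2:4]`

We start with what sits where. C2 carries the trifluoromethyl group, C6 joins C2 to C8, and C8 carries a methyl group and the carbonyl oxygen O7. On the other partner, `[CH2:3]=[CH2:4]`, C3 and C4 carry only hydrogens. Written out, the step is `C[C:8](=[O:7])/[CH:6]=[CH:2]/C(F)(F)F.[CH2:3]=[CH2:4]>>C[C:8]1=[CH:6][C@@H:2](C(F)(F)F)[CH2:3][CH2:4][O:7]1`. The drawn product, `C[C:8]1=[CH:6][C@@H:2](C(F)(F)F)[CH2:3][CH2:4][O:7]1`, has a six-membered ring with one oxygen in it. Two bonds form, C2-C3 and O7-C4. In the drawing C6-C8 rises to a double bond, while C2-C6, C8-O7 and C3-C4 each drop to a single bond. As drawn, from left to right, this step is a hetero-Diels-Alder reaction of a heterodiene with an alkene.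

From these structures one would expect the trifluoromethyl group to pull electron density out of the conjugated chain and make C2 strongly electrophilic. The forecaster reasoned that the pi bond of C3 and C4 should attack at C2 as the most electron-poor terminus. It thought that the oxygen end would be the poorer partner at this stage, so C2-C3 should change before O7-C4. The forecaster concluded that the path would run in two stages, with the carbon-oxygen bond closing mostly beyond the saddle point. The forecaster reasoned that a partner with no donor group would be only weakly nucleophilic, and it expected the trifluoromethyl group to bring the barrier down somewhat from that of a plain enone. The forecaster judged that ring closure onto a carbonyl oxygen would release less energy than an all-carbon case, so the transition state should sit near the middle of the path.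

Now we walk the path from the reactant end. The level is B3LYP-D3(BJ)/def2-SVP in the gas phase, the energies are given in electronic energy and a barrier is counted from the complex of the two partners, unless something else is named. Bond orders are Wiberg bond orders in the IAO basis and charges are IAO charges.

We put our finger on C2-C3 and O7-C4. At 3% of the stretch of the path in which the bonds change, the electronic energy at B3LYP-D3(BJ)/def2-SVP in the gas phase is 9.3 kcal/mol above the complex of the two partners, with C2-C3 at 2.60 Å (bond order 0.06), O7-C4 at 2.56 Å (0.05).

Where does the transition state lie? The transition state comes at 50% of the stretch of the path in which the bonds change. The blind forecast that the transition state would be central does not hold: the two forming bonds have made 39% of their change in bond order at the transition state, on average: by that measure (under 40% early, over 60% late) it is early; where it lies on the way, in per cent of the stretch, is another measure.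

How do C2-C3 and O7-C4 move along the stretch? C2-C3 is half changed at 53% of the stretch of the path in which the bonds change, and O7-C4 is half changed at 61% of that stretch. The blind forecast that C2-C3 would change before O7-C4 along the path has the numbers leaning in its favour: they put C2-C3 ahead, though not by enough on every measure for a firm call.

Now the shape of the path. The forecast that the path would run in two stages does not hold: the path runs in one stage.

The climb to the transition state comes out as a barrier of 27.5 kcal/mol at ωB97M-V/def2-TZVP//B3LYP-D3(BJ)/def2-SVP in the gas phase, in electronic energy, above the complex of the two partners. Next to it stands a barrier of 21.6 kcal/mol at B3LYP-D3(BJ)/def2-SVP in the gas phase, in electronic energy, above the complex of the two partners. The blind forecast of 25.0 kcal/mol for the barrier in electronic energy above the complex of the two partners at B3LYP-D3(BJ)/def2-SVP in the gas phase came out 3.4 kcal/mol too high.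

Back to C2-C3 and O7-C4 once more. At 96% of the stretch of the path in which the bonds change, the electronic energy at B3LYP-D3(BJ)/def2-SVP in the gas phase is 13.3 kcal/mol below the complex of the two partners, with C2-C3 at 1.61 Å (bond order 0.95), O7-C4 at 1.63 Å (0.86). From the point at 96% of that stretch the energy has 18.9 kcal/mol yet to fall to the minimum at the product end of the path. The step has a -32.2 kcal/mol reaction energy at B3LYP-D3(BJ)/def2-SVP in the gas phase, in electronic energy, between the minima at the two ends of the path.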